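`[BH3-:3][NH3+:8].Fc1cccc([CH:4]=[O:6])c1`

Swap the 3-fluorophenyl ring on C4 for a propyl chain: what happens to the barrier when `[BH3-][NH3+]` hands two hydrogens to the aldehyde, and what happens to each bond at the transition state?

Setup, for later. The shared partner is `[BH3-][NH3+]`. The aldehyde is `O=Cc1cccc(F)c1` in the 3-fluorophenyl member and `CCCC=O` in the propyl member. Labelled, the first reaction is `[BH3-:3][NH3+:8].Fc1cccc([CH:4]=[O:6])c1>>[BH2:3][NH2:8].Fc1cccc([CH2:4][OH:6])c1`, and the second is `[BH3-:3][NH3+:8].CCC[CH:4]=[O:6]>>[BH2:3][NH2:8].CCC[CH2:4][OH:6]`. H8 moves from N8 to O6, and H3 moves from B3 to C4. H8-O6 and H3-C4 form, H8-N8 and B3-H3 break, and C4-O6 drops to a single bond.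

The varied group sits directly on C4, an atom that gains a bond. O6 is the neighbour of C4, and B3 and N8 belong to the other molecule. Open questions: how high is each barrier? Does swapping the group touch only the bonds at C4, or the H8 transfer too? Where does each reaction end?

Convention for these notes: the level is ωB97M-V/def2-TZVP//B3LYP-D3(BJ)/def2-SVP in the gas phase and the energies are given in electronic energy, unless something else is named; a barrier is counted from the separated molecules. In the calculation, going from the 3-fluorophenyl member to the propyl member lowers the barrier in electronic energy above the separated molecules at ωB97M-V/def2-TZVP//B3LYP-D3(BJ)/def2-SVP in the gas phase by 1.1 kcal/mol, from 6.1 kcal/mol to 5.0 kcal/mol.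

Now the two transition states, bond by bond. The bond orders are of Wiberg's kind, in the IAO basis, at B3LYP-D3(BJ)/def2-SVP. For overall position, the transition state is early in both members.

Start at C4, where the group sits: how do the two bonds to H3 stand relative to each other? B3-H3 and H3-C4 are about equally far along at the transition state of the 3-fluorophenyl member, and at the transition state of the propyl member, B3-H3 and H3-C4 are about equally far along.

Then H8, on its way from N8 to O6. H8-O6 and H8-N8 are about equally far along at the transition state of the 3-fluorophenyl member, and at the transition state of the propyl member, H8-O6 and H8-N8 are about equally far along.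

How do the two hydrogens compare within the 3-fluorophenyl member? B3-H3 is further along than H8-O6 at the transition state of the 3-fluorophenyl member, and at the transition state of the 3-fluorophenyl member, H8-N8 is less advanced than B3-H3.

Now both members side by side, all four bonds at once: the two members are about the same in the H8-O6 distance, the H3-C4 distance, the H8-N8 distance, the B3-H3 distance, the share of its change in bond order that H8-O6 has made, the share of its change in bond order that H3-C4 has made, the share of its change in bond order that H8-N8 has made and the share of its change in bond order that B3-H3 has made, all at the transition state.

Where does each reaction end? Both give `BN`, alongside `OCc1cccc(F)c1` in one member and `CCCCO` in the other. In the calculation, the reaction energy in electronic energy between the separate, relaxed molecules of the two sides at ωB97M-V/def2-TZVP//B3LYP-D3(BJ)/def2-SVP in the gas phase for the propyl member, -22.5 kcal/mol, is lower than that for the 3-fluorophenyl member, -21.3 kcal/mol.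

Last, the pair of barriers once more, from the stage that supplied the geometries: the barrier in electronic energy above the separated molecules at B3LYP-D3(BJ)/def2-SVP in the gas phase for the 3-fluorophenyl member, 0.8 kcal/mol, is higher than that for the propyl member, -0.3 kcal/mol.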